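On seeing `CS[C:6](=[S:8])[O:5][C@@H:7](C(F)(F)F)[CH2:1]C=O>>CS[C:6]([SH:8])=[O:5].O=C/[CH:1]=[CH:7]/C(F)(F)F`, attention falls on the thiocarbonyl sulfur S8 and on H1 at C1. As drawn, from left to right, this step is a Chugaev elimination. In the reactant, C6 carries S8 by a double bond, O5 by a single bond and a methylthio group. O5 links C6 to C7, C7 bears the trifluoromethyl group and is joined to C1, and C1 carries H1 and the aldehyde group. The drawing asks for H1-S8 to form and for H1-C1 and C7-O5 to break, and it leaves the products `CSC(=O)S` and `O=C/C=C/C(F)(F)F`.

The forecaster reasoned that S8 would act as an internal base and pluck H1 from C1 while C7-O5 broke. It pictured a cyclic transition state of six atoms in which the thiocarbonyl would become a carbonyl. The aldehyde group on C1 was thought to make H1 markedly acidic, and that should help the transfer to S8. The trifluoromethyl group on C7 was expected to oppose any positive charge at C7, so cleavage of C7-O5 should be more reluctant and that bond should be less elongated than in an unactivated analogue. The forecaster judged that the aldehyde group would offset the trifluoromethyl group in the barrier, with a small extra penalty for forming a trans double bond. It guessed a value for the barrier and values for the lengths of H1-C1 and C7-O5 at the transition state. The forecaster concluded that the transition state would sit centrally between reactant and products.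

Here the level is ωB97X-D/def2-SVP//B3LYP-D3(BJ)/def2-SVP in the gas phase, energies are told in electronic energy and a barrier is measured from the reactant at its lowest located minimum, save where something else is named. Across the step, the calculation has a reaction energy that comes to 13.8 kcal/mol between the separate, relaxed molecules of the two sides, in electronic energy at ωB97X-D/def2-SVP//B3LYP-D3(BJ)/def2-SVP in the gas phase. The saddle point carries a single imaginary frequency of 1035i cm-1. The climb to it comes out as a 42.2 kcal/mol barrier above the reactant at its lowest located minimum, in electronic energy at ωB97X-D/def2-SVP//B3LYP-D3(BJ)/def2-SVP in the gas phase. The blind forecast of 34.0 kcal/mol for the barrier in electronic energy above the reactant at its lowest located minimum at ωB97X-D/def2-SVP//B3LYP-D3(BJ)/def2-SVP in the gas phase turned out 8.2 kcal/mol too low.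

Next come the lengths, beginning with the carbon that gives up its hydrogen. The optimised structures have H1-C1 measuring 1.10 Å at the reactant end of the path and H1-C1 measuring 1.34 Å at the transition state. The forecast of 1.38 Å for H1-C1 turned out 0.04 Å too long, which counts as a hit. The bond from C7 to the oxygen O5 comes next, with C7-O5 measuring 1.43 Å at the reactant end of the path and C7-O5 measuring 1.89 Å at the transition state. The forecast of 2.05 Å for C7-O5 turned out 0.16 Å too long. At the receiving sulfur, the computed path has H1-S8 measuring 1.67 Å and H1-S8 measuring 1.36 Å at the product end of the path.

The bond orders are of Wiberg's kind, in the IAO basis and the charges are IAO charges, at B3LYP-D3(BJ)/def2-SVP. The bonds drawn as forming and breaking show an H1-S8 bond order of 0.45 at the transition state, an H1-C1 bond order of 0.45 and a C7-O5 bond order of 0.43. Elsewhere in the ring, the calculation has a C1-C7 bond order of 1.28, an O5-C6 bond order of 1.42 and a C6-S8 bond order of 1.31. H1-C1 makes up 52% of the stretching of the three forming and breaking bonds in the imaginary mode, and H1-S8 makes up 45% of the stretching of the three forming and breaking bonds in the imaginary mode. For the remaining bond, C7-O5 makes up 2% of the stretching of the three forming and breaking bonds in the imaginary mode. Along the path the bonds change in one stage, and along the path C7-O5 and H1-S8 change together. At the transition state, C7-O5 and H1-C1 are about equally far along. In terms of progress, H1-S8 has made 48% of its change in bond order at the transition state, H1-C1 has made 52% of its change in bond order and C7-O5 has made 53% of its change in bond order. The three forming and breaking bonds have made 51% of their change in bond order on average. The remaining question is where the saddle point lies on the path: the blind forecast that the transition state would be central holds: this is a central transition state.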